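Let us begin with what the forecaster had in hand: the structures, the bonds that change, the level, the medium and the question. It had no number from the calculation, so read the next part as a forecast made blind. Take the drawing: `O=[N+]([O-])c1cccc(/[N:7]=[CH:9]/[C:8](C(F)(F)F)=[N+:3]=[N-:2])c1>>O=[N+]([O-])c1cccc(-[n:7]2[n:2][n:3][c:8](C(F)(F)F)[cH:9]2)c1`. As drawn, from left to right, this step is a ring closure of an alpha-diazoimine to a 1,2,3-triazole.

What can you read off the drawing? N7 carries the nitrophenyl ring and is double-bonded to C9. C9 is joined to C8, which bears the trifluoromethyl group and the diazo unit, N3 and then N2. In the product, the atoms N7, C9, C8, N3 and N2 make up a five-membered ring. The one bond drawn as forming is N7-N2, and no bond is drawn as breaking.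

So what would you predict from that alone? The forecaster pictured the chain closing in a single move, with N7 attacking N2. It reasoned that the diazo group and the imine would give way to a triazole ring with a strong nitrogen-nitrogen bond, so the step should release a great deal of energy. It argued that the trifluoromethyl group would stabilise the open diazo form and that the nitrophenyl group would draw on the lone pair of N7. Each of these should raise the barrier a little. The forecaster expected the closeness of the reacting ends and the release of energy to hold the barrier down. It concluded that such a step should have an early transition state with the ring only partly closed. It inferred a distance for N7-N2 at that point from pericyclic ring closures in general.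

Now turn to the calculation. The path has a single stage, and its saddle point carries a single imaginary frequency of 149i cm-1.

How high is the climb? Unless something else is named, an energy here is a free energy (harmonic, 1 atm) at ωB97M-V/def2-TZVP on geometries from B3LYP-D3(BJ)/def2-SVP in the gas phase and a barrier is counted from the minimum at the reactant end of the path. The calculation arrives at a 9.2 kcal/mol barrier in free energy (harmonic, 1 atm) above the minimum at the reactant end of the path at ωB97M-V/def2-TZVP//B3LYP-D3(BJ)/def2-SVP in the gas phase. The blind forecast of 14.0 kcal/mol for the barrier in free energy (harmonic, 1 atm) above the minimum at the reactant end of the path at ωB97M-V/def2-TZVP//B3LYP-D3(BJ)/def2-SVP in the gas phase lies 4.8 kcal/mol over the calculated value. The step as a whole has a reaction energy that comes to -19.2 kcal/mol in free energy (harmonic, 1 atm) between the minima at the two ends of the path at ωB97M-V/def2-TZVP//B3LYP-D3(BJ)/def2-SVP in the gas phase.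

Where does the new bond stand at the saddle point? You find an N7-N2 distance of 2.30 Å at the transition state. The forecast of 2.05 Å for N7-N2 is 0.25 Å shorter than the calculated value. Then comes an N7-N2 distance of 1.36 Å at the product end of the path.

What about the electrons? By bond order is meant the Wiberg bond order in the IAO basis, by charge the IAO charge, at B3LYP-D3(BJ)/def2-SVP. For the attacking nitrogen, the calculation assigns -0.30 e on N7 at the reactant end of the path and -0.26 e on N7 at the transition state. Its partner has -0.02 e on N2 at the reactant end of the path and 0.00 e on N2 at the transition state.

How far has the bonding come? You read an N7-N2 bond order of 0.29, and N7-N2 has covered 20% of the way to its product bond order. Around the ring, the optimised structure has a C9-C8 bond order of 1.20, an N7-C9 bond order of 1.66 and an N3-N2 bond order of 2.27.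

And the look of the transition state? The blind forecast that the transition state would be early holds: this is an early transition state.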